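`C[N:9]1C[C@@H:5]([C:3](=O)O)[C:8]1=O`

The ring of atoms in which the bonds change is made up of N9, C3, C5 and C8, a ring of four atoms at the saddle point of this reaction: `C[N:9]1C[C@@H:5]([C:3](=O)O)[C:8]1=O>>C[N:9](C[CH:5]=[C:8]=O)[C:3](=O)O`. A carbon-nitrogen bond forms, a carbon-carbon bond breaks, a carbon-nitrogen bond breaks and a carbon-carbon single bond becomes a double bond: this pattern the step shares with the other members of its class, steps that start from one molecule, all from two public data sets, all recomputed at one level. Of a structure only the changing bonds, and which of them have an atom in common, decide on membership; 10 non-hydrogen atoms is the largest member's size.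

What is the reactant? It is a beta-lactam, drawn as a ring of four members: N9, a methylene carbon, C5 and the carbonyl carbon C8. A methyl group on N9 stands outside this ring.

What sits at the atoms that take part? C5 is a stereocentre with one hydrogen, and it carries the carboxylic acid group through C3. C3 bears a carbonyl oxygen and a hydroxyl group. C8 bears the carbonyl oxygen of the lactam and is bonded to both N9 and C5.

Which bonds change? N9-C3 forms, and C5-C3 breaks. N9-C8 breaks as well, in the same step, and the drawn ring opens. C5-C8 rises to a double bond.

What is new in the product? The open chain `C[N:9](C[CH:5]=[C:8]=O)[C:3](=O)O` has no ring. N9 now bears C3 as a carbamic acid, and C5 and C8 are the two carbons of a ketene, with one hydrogen on C5 and a double bond to oxygen on C8.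

One level throughout, B3LYP-D3(BJ)/def2-SVP, gas phase, geometries and harmonic frequencies included; in this class one molecule passes through the saddle point; each barrier is taken from the minimum at the reactant end of the path. No vibration is ever at rest; what all of them keep at absolute zero is the zero-point energy, and its change enters the barrier. This step's barrier goes from 77.1 kcal/mol in electronic energy to 74.8 kcal/mol with zero-point energy: by -2.3 kcal/mol. 387 steps counted for the class: a median correction of -2.6 kcal/mol, four in five between -3.4 kcal/mol and -1.6 kcal/mol; this step's correction lies inside that range. With only the electronic barrier of a further step in hand: take off 2.6 kcal/mol, keep 1.0 kcal/mol as margin; at least four of five counted steps lay inside. What the median correction gives here, 74.5 kcal/mol, misses the computed 74.8 kcal/mol by 0.3 kcal/mol: inside the margin.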